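Which bonds must be made and broken, and between which labelled atoms, in `[CH:5]#[N+:4][CH2-:9].CS[C:3](C)=[CH2:2]>>CS[C@@:3]1(C)[CH:5]=[N:4][CH2:9][CH2:2]1`? As drawn, from left to right, this step is a 1,3-dipolar cycloaddition of a nitrile ylide to an alkene. C5-C3 and C9-C2 form, and no bond breaks. C3-C2 drops to a single bond. The ylide `[CH:5]#[N+:4][CH2-:9]` is a chain of three atoms: C5 carries one hydrogen and a triple bond to N4, N4 has a formal positive charge, and C9 is a methylene end with a formal negative charge. The alkene `CS[C:3](C)=[CH2:2]` has C2 as its methylene end, and C3 bears a methyl group and a methylthio group. In the product `CS[C@@:3]1(C)[CH:5]=[N:4][CH2:9][CH2:2]1` the triple bond of the ylide is drawn as a double bond, both formal charges are gone, and C3, C5, N4, C9 and C2 make a five-membered ring, with the methyl and methylthio groups on C3. The zero of every barrier is the separated molecules; one level serves throughout, B3LYP-D3(BJ)/def2-SVP, and the energies are electronic; the structures are the gas-phase ones throughout, and a solvent model is laid on them in single-point calculations. From the gas phase to a conductor-like polarizable continuum model of acetonitrile this step's barrier goes from 5.3 kcal/mol to 7.4 kcal/mol, a shift of +2.1 kcal/mol with the change of medium. Taking the 166 counted steps of the class together, the median of the shifts is +1.8 kcal/mol, and +0.8 kcal/mol to +2.7 kcal/mol is the span of eight in ten; this step belongs to those counted and lies within that span. With a further step of the class in view, the estimate of the barrier in the conductor-like model of acetonitrile is the value in the gas phase plus 1.8 kcal/mol; that estimate has a margin of 1.0 kcal/mol (so far does the span reach from its median); such a margin leaves the continuum model's own error aside; more than half of the median shift is margin here (1.0 kcal/mol of 1.8 kcal/mol): the direction carries to a further step, the size much less so. Taking this step as the case, 5.3 kcal/mol plus 1.8 kcal/mol is 7.1 kcal/mol; the barrier computed in the conductor-like model of acetonitrile is 7.4 kcal/mol; the gap, 0.3 kcal/mol, lies inside the margin; with nothing added the gap would be 2.1 kcal/mol.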